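Start with the step as drawn, and take nothing beyond the drawing on trust: `CCC[C:6]#[N+:7][CH-:2][C:9](CC)=[O:3]>>CCC[c:6]1[n:7][cH:2][c:9](CC)[o:3]1`. Take the reacting atoms in turn. C6 carries a propyl group and is joined to N7 by a triple bond, and N7 bears a formal plus sign. N7 is bonded to C2, which carries one hydrogen and a formal minus sign. C2 is bonded to C9, and C9 carries an ethyl group and the doubly bonded O3. The propyl group sits on one end of the bond to be made, and the ethyl group sits on the atom next to the other end.

The step drawn here, read from left to right, is a ring closure of a C-acyl nitrile ylide to an oxazole.

What has to change? Reading the two drawings against each other, C6-O3 forms, and that new bond closes a five-membered ring of C6, N7, C2, C9 and O3. No bond is drawn as breaking. C9-O3 drops to a single bond, C2-C9 rises to a double bond, and C6-N7 goes from triple to double. The drawing shows only the two ends.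

By bond order is meant the Wiberg bond order in the IAO basis, by charge the IAO charge, at B3LYP-D3(BJ)/def2-SVP. What must be known, then? How far apart are C6 and O3 at the transition state? How much of the new bond exists there, and how far have its neighbours moved? Has charge shifted on the two atoms that meet? How high is the climb, and where does it end?

The distance comes first. The optimised structure has C6-O3 at 2.51 Å at the transition state, set beside C6-O3 at 1.36 Å at the product end of the path. How much bond does that separation carry? The calculation finds a C6-O3 bond order of 0.17 at the transition state, and C6-O3 has covered 10% of the way to its product bond order. And the neighbouring bonds that the drawing says must change? The same geometry carries a C6-N7 bond order of 2.20, a C9-O3 bond order of 1.62 and a C2-C9 bond order of 1.22.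

Now the two atoms that meet: what happens to their charges on the way up? The path opens with C6 with a charge of 0.07 e at the reactant end of the path and O3 with a charge of -0.47 e. The saddle point then has C6 with a charge of 0.15 e at the transition state and O3 with a charge of -0.49 e. Where does all this place the saddle point between the two ends? The transition state is early.

Only now does energy enter. Unless the sentence names something else, read every energy as electronic energy at ωB97M-V/def2-TZVP on geometries from B3LYP-D3(BJ)/def2-SVP in the gas phase and every barrier as measured from the reactant at its lowest located minimum. How high is the climb? Computed, the step has a barrier that comes to 1.3 kcal/mol above the reactant at its lowest located minimum, in electronic energy at ωB97M-V/def2-TZVP//B3LYP-D3(BJ)/def2-SVP in the gas phase. And where does the step end? It ends with a reaction energy of -47.0 kcal/mol between the reactant and the product, each at its lowest located minimum, in electronic energy at ωB97M-V/def2-TZVP//B3LYP-D3(BJ)/def2-SVP in the gas phase.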